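`COC(=O)[N:8]=[N+:3]=[N-:7].N#CC[CH:2]=[CH2:4]>>COC(=O)[N:8]1[N:3]=[N:7][C@H:2](CC#N)[CH2:4]1`

`COC(=O)[N:8]=[N+:3]=[N-:7].O=C[CH:2]=[CH2:4]>>COC(=O)[N:8]1[N:3]=[N:7][C@@H:2](C=O)[CH2:4]1`

The two reactions drawn here belong to one class: read from left to right, each is a 1,3-dipolar cycloaddition of an azide to an alkene.

The single change between the two structures lies on C2 of the alkene: in the cyanomethyl member this carbon carries a methylene bearing a cyano group, and in the formyl member it carries an aldehyde carbon double-bonded to oxygen. The rest of the drawing is common to both. The azide is methyl azidoformate, a chain of three nitrogens in which N8 bears the methoxycarbonyl group, N3 the formal positive charge and N7 the formal negative charge. The alkene partner is allyl cyanide in the cyanomethyl member and acrolein in the formyl member; in each, C2 is the substituted alkene carbon and C4 the unsubstituted methylene end. Two bonds form in each reaction: N8-C4 and N7-C2. No bond breaks; N8-N3 drops to a single bond and C4-C2 drops to a single bond. The changed group stands directly on C2, an atom that gains a bond. Each product is a triazoline, a ring of five atoms (N8, N3, N7, C2, C4) with a double bond between N3 and N7, the methoxycarbonyl group on N8 and the varied group on C2, now a saturated ring carbon bearing one hydrogen.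

Both members' barriers are counted from the separated molecules; no structure is optimised anew for either level: the geometries are those of B3LYP-D3(BJ)/def2-SVP; at 1.0 kcal/mol or less a gap counts as too close to call; the barriers are given in electronic energy, in the gas phase.

For the cyanomethyl member the barrier at B3LYP/def2-SVP is 19.7 kcal/mol, for the formyl member it is 17.0 kcal/mol; the formyl member's is the lower by 2.7 kcal/mol.

The cyanomethyl member's barrier stands at 13.0 kcal/mol and the formyl member's at 11.2 kcal/mol at B3LYP-D3(BJ)/def2-SVP; the gap is 1.8 kcal/mol, and the lower barrier is the formyl member's.

With the change of level the cyanomethyl member's barrier moves by -6.7 kcal/mol and the formyl member's by -5.8 kcal/mol; with its sign, as the formyl member's barrier less the cyanomethyl member's, the gap reads -2.7 kcal/mol and then -1.8 kcal/mol: a move of 0.9 kcal/mol.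

For the 490 pairs counted in this class, which 505 reactions make up, by size, the median move is 7.5 kcal/mol for a barrier and 0.6 kcal/mol for a gap, and eight gaps of ten move by 1.3 kcal/mol or less; where the gap is called at B3LYP/def2-SVP, in 267 pairs, the order holds at B3LYP-D3(BJ)/def2-SVP in 218, turns in 1 and is too close to call in 48; the count takes in this pair too.

If a further pair of this class is in question, what the gap is at B3LYP/def2-SVP serves as the estimate at B3LYP-D3(BJ)/def2-SVP, and eight of ten stay within 1.3 kcal/mol of that; the barriers themselves move at least twice as far: 7.5 kcal/mol in the median against 0.6 kcal/mol; these numbers are on the change of level alone, not on how true either level is.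

Here the gap moves by 0.9 kcal/mol, which is within the allowance of 1.3 kcal/mol; the order of the two holds, with the formyl member the lower at B3LYP/def2-SVP as at B3LYP-D3(BJ)/def2-SVP.

How often such an estimate holds was counted on some computed cases of the class; for further cases it may hold less often.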